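How high is the barrier of the step `COC(=O)[c:1]1[n:2][n:3][cH:5][n:7][n:10]1.CC[C:6]#[CH:8]>>CC[C:6]1=[CH:8][C@@H:5]2[N:3]=[N:2][C@@:1]1(C(=O)OC)[N:10]=[N:7]2`, and what does its transition state look like?

Seeing the structures, the forecaster pictured the six-membered ring as electron-poor and the alkyne as electron-rich. As drawn, from left to right, this step is a Diels-Alder reaction of an azine with an alkyne. Partner A is `COC(=O)[c:1]1[n:2][n:3][cH:5][n:7][n:10]1`, which bears C1, N2, N3, C5, N7 and N10, and partner B is `[CH:8]#[C:6]CC`, which bears C6 and C8.

The ring of partner A holds two carbons and four nitrogens. N2 is joined to N3 and N7 is joined to N10, so C1 and C5 stand opposite each other across the ring. C1 carries the ester group and C5 carries a hydrogen. In partner B, C6 carries the ethyl group and C8 is the terminal carbon. C1-C6 and C5-C8 form as new bonds, so the link through C6 and C8 spans the ring and the product is bicyclic. N2-N3 and N10-N7 each rise to a double bond, while C1-N2, C1-N10, N3-C5 and N7-C5 each drop to a single bond. C6-C8, the triple bond of partner B, ends as a double bond in the product.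

The forecaster reasoned that the ester on C1 and the ethyl group on C6 would both help the reaction. It thought that an alkyne would react less readily than an alkene and that one ester would activate the ring only in part. The forecaster expected the barrier above the complex to include the loss of freedom in bringing the partners together. The forecaster argued that this pairing would put the ester and the ethyl group on neighbouring atoms of C1-C6. It expected C5-C8 between the two unsubstituted atoms to be the shorter bond and C1-C6 to be noticeably longer. The transition state should be early, with both forming bonds still long.

In the calculation, the path has a single stage. The opening question is the length of each forming bond at the saddle point. The optimised structure has C1-C6 at 2.39 Å at the transition state, and the forecast of 2.38 Å for C1-C6 proved 0.01 Å too short, which counts as a hit. For reference, the path closes with C1-C6 at 1.51 Å at the product end of the path. The other forming bond appears as C5-C8 at 2.06 Å at the transition state, and the forecast of 2.18 Å for C5-C8 proved 0.12 Å too long, which counts as a hit. Its end point on the path is C5-C8 at 1.49 Å at the product end of the path. Set side by side, C5-C8 at the transition state, 2.06 Å, is shorter than C1-C6, 2.39 Å.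

Bond orders offer a second view of the same structure, and by bond order is meant the Wiberg bond order in the IAO basis, by charge the IAO charge. Around C1 the ring shows C1-N2 with a bond order of 1.27 at the transition state and C1-N10 with a bond order of 1.26. Around C5 it shows N3-C5 with a bond order of 1.23 and N7-C5 with a bond order of 1.23. The two nitrogen-nitrogen bonds appear as N2-N3 with a bond order of 1.59 and N10-N7 with a bond order of 1.60. Partner B shows C6-C8 with a bond order of 2.47. The bonds being made stand as C1-C6 with a bond order of 0.23 and C5-C8 with a bond order of 0.38. As for progress, C1-C6 has covered 23% of the way to its product bond order, and C5-C8 has covered 37% of the way to its product bond order. The two forming bonds have made 30% of their change in bond order on average, and the calculation reports a synchronicity of 0.77 at the transition state. Where does that leave the saddle point on the path? The blind forecast that the transition state would be early holds: the transition state is early.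

For the energies, the setting, unless another is named: free energy (low modes after Grimme, 1 atm), B3LYP-D3(BJ)/def2-SVP, the gas phase, with a barrier measured from the complex of the two partners. Over the whole step the calculation gives a reaction energy of -27.9 kcal/mol at B3LYP-D3(BJ)/def2-SVP in the gas phase, in free energy (low modes after Grimme, 1 atm), between the minima at the two ends of the path. The reshaping of the two molecules on the way to the saddle point is the next item. The electronic distortion energy of partner A at B3LYP-D3(BJ)/def2-SVP in the gas phase, 17.8 kcal/mol, is larger than that of partner B, 10.8 kcal/mol.

The barrier asked for comes out as a 21.0 kcal/mol barrier at B3LYP-D3(BJ)/def2-SVP in the gas phase, in free energy (low modes after Grimme, 1 atm), above the complex of the two partners. The blind forecast of 23.0 kcal/mol for the barrier in free energy (low modes after Grimme, 1 atm) above the complex of the two partners at B3LYP-D3(BJ)/def2-SVP in the gas phase proved 2.0 kcal/mol too high, which counts as a hit.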